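The starting material `C[Si](C)(C)C/[CH:3]=[CH:4]/[CH2:9][O:1][CH:5]=[CH2:7]` is an ether in which O1 links two unsaturated arms. On one side O1 carries a vinyl group, C5 joined by a double bond to the methylene end C7. On the other side O1 is bonded to the methylene carbon C9, which is attached to C4, and C4 is joined to C3 by a double bond drawn trans. C3 in turn bears a methylene group that holds a trimethylsilyl group. The product `C[Si](C)(C)C[C@@H:3]([CH2:7][CH:5]=[O:1])[CH:4]=[CH2:9]` is an aldehyde with a vinyl group on the new stereocentre C3. Reading one structure against the other gives the changes. C7-C3 forms and O1-C9 breaks. C5-O1 rises to a double bond, as does C9-C4. C7-C5 drops to a single bond, and so does C4-C3. The reacting atoms O1, C5, C7, C3, C4 and C9 make up a ring of six atoms at the transition state, and its shape in this calculation is a boat.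

From the structures alone, the forecaster reasoned that a single cyclic transition state would carry all the bond changes, so that the path should run smoothly and show no intermediate. The forecaster judged that a carbonyl group would be gained at the cost of a carbon-carbon double bond, so the step should release energy and the transition state should come before the midpoint. The forecaster thought that the silicon-bearing group on C3 could stabilise positive charge developing in the allyl part as the carbon-oxygen bond opens, and it reasoned that this should let the breaking bond run ahead of the forming one. The same stabilisation was expected to bring the barrier down somewhat. The boat shape was expected to cost more than a chair because of eclipsing across the ring, so the forecaster guessed a barrier above a usual chair value.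

Two conventions are needed for following the path: what follows is electronic energy at B3LYP-D3(BJ)/def2-SVP in the gas phase wherever nothing else is named, with each barrier counted from the minimum at the reactant end of the path, and the bond orders are of Wiberg's kind, in the IAO basis. The place to look at the reactant end is the pair of atoms C7 and C3 across the ring, next to the ether bond: 2% into the stretch of the path in which the bonds change, the electronic energy at B3LYP-D3(BJ)/def2-SVP in the gas phase stands at 15.7 kcal/mol above the minimum at the reactant end of the path; C7-C3 is 2.74 Å long (bond order 0.03), O1-C9 is 1.50 Å long (0.86). At the top of the path the calculation finds a 29.9 kcal/mol barrier in electronic energy above the minimum at the reactant end of the path at B3LYP-D3(BJ)/def2-SVP in the gas phase. A single-point energy on the same geometries yields a 36.1 kcal/mol barrier in electronic energy above the minimum at the reactant end of the path at ωB97M-V/def2-TZVP//B3LYP-D3(BJ)/def2-SVP in the gas phase. On the height of the climb, the blind forecast of 32.0 kcal/mol for the barrier in electronic energy above the minimum at the reactant end of the path at B3LYP-D3(BJ)/def2-SVP in the gas phase lies 2.1 kcal/mol over the calculated value. As to where the summit lies, the blind forecast that the transition state would be early does not hold: judged by how far the bond changes have come, the transition state is central. Beyond the summit, the same two bonds are worth reading again on the way to the aldehyde: 74% into the stretch of the path in which the bonds change, the electronic energy at B3LYP-D3(BJ)/def2-SVP in the gas phase stands at 20.6 kcal/mol above the minimum at the reactant end of the path; C7-C3 is 2.07 Å long (bond order 0.66), O1-C9 is 2.35 Å long (0.08). Turning to the sequence of the two bonds: the blind forecast that O1-C9 would change before C7-C3 along the path holds: along the path O1-C9 changes before C7-C3. The forecast that the path would run in one stage holds: along the path the bonds change in one stage.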